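`CCC/[CH:6]=[S+:5]/[O-:7].CC(=O)[C:9]#[CH:4]`

The ring in which the bonds change has five atoms: C6, S5 and O7 from one molecule, C9 and C4 from the other. For my own reference, the whole reaction with its labels: `CCC/[CH:6]=[S+:5]/[O-:7].CC(=O)[C:9]#[CH:4]>>CCC[C@H:6]1[S:5][O:7][C:9](C(C)=O)=[CH:4]1`.

One molecule is the sulfine `CCC/C=[S+]/[O-]`, labelled `CCC/[CH:6]=[S+:5]/[O-:7]`. Its three-atom chain runs C6, S5, O7: C6 is double-bonded to S5, and S5 carries O7 through a single bond. Formal charges as drawn: plus on S5, minus on O7. C6 bears one hydrogen and a propyl group, and the propyl group is drawn trans to O7 across the carbon-sulfur double bond.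

The other molecule is the ynone `C#CC(C)=O`, labelled `CC(=O)[C:9]#[CH:4]`. Its triple bond joins C4 and C9. C4 is the terminal carbon and bears one hydrogen. C9 bears the acetyl group, whose carbonyl lies outside the ring of reacting atoms.

Now the bonds. The new bond C6-C4 forms, the new bond O7-C9 forms, C6-S5 drops to a single bond, and C4-C9 goes from a triple to a double bond.

The product is `CCC[C@@H]1C=C(C(C)=O)OS1`, labelled `CCC[C@H:6]1[S:5][O:7][C:9](C(C)=O)=[CH:4]1`. It is a five-membered ring with sulfur and oxygen bonded to each other. Going round the ring: C6, S5, O7, C9, C4, and back to C6. The propyl group ends up on C6, a ring carbon that also bears one hydrogen; C6 is a stereocentre, drawn here in one configuration. S5 has no formal charge in the product. The acetyl group ends up on C9, which is double-bonded to C4, and C4 still bears its hydrogen. So C4 stands between the carbon with the propyl group and the carbon with the acetyl group.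

For this reaction's class there is a card, counted over 44 reactions that we computed ourselves; as drawn, each is a 1,3-dipolar cycloaddition of a sulfine (a thiocarbonyl oxide) to an alkyne, and each has a path that joins its two ends; all of them are computed here along the path that bonds the substituted carbon of the alkyne to the oxygen end of the dipole, and vary in the group trans to the oxygen on the thiocarbonyl S-oxide's hydrogen-bearing carbon and in the group on the triple bond. The level is ωB97M-V/def2-TZVP//B3LYP-D3(BJ)/def2-SVP in the gas phase, the energies are electronic, and a barrier counts from the separated molecules. Eight of ten barriers of the card lie between 15.9 kcal/mol and 20.4 kcal/mol; the median is 17.9 kcal/mol. Tried on its own members, each left out in turn, the median of the others misses the calculated barrier by 1.3 kcal/mol on the mean; 75% of these estimates lie within two kcal/mol. Left out in its turn, this reaction is given 18.0 kcal/mol. Computed for this reaction itself, the barrier is 17.2 kcal/mol. This barrier lies inside the span in which eight of ten of the card's barriers lie. The estimate is 0.8 kcal/mol too high; this miss is about as large as the card's mean error, 1.3 kcal/mol. At the saddle point, for C6-C4 the card's middle eight tenths run from 2.06 Å to 2.24 Å, the card's estimate is 2.10 Å, the calculated length 2.07 Å; for O7-C9 the card's middle eight tenths run from 2.13 Å to 2.42 Å, the card's estimate is 2.35 Å, the calculated length 2.38 Å. The saddle point is early, judged by how far the bond changes have come.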